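Given `N/[C:4]([OH:6])=[C:1](\N)[CH:5]=O>>N[C:4]#[C:1]N.O=[CH:5][OH:6]`, with C5-O6 to be made and C1-C5 and C4-O6 to be broken, what does this step do to its molecule, and what is its barrier in two kinds of calculation on one set of geometries? The class of this step gathers steps that start from one molecule, drawn from a public data set and recomputed alike, in each of which, as here, a carbon-oxygen bond forms, a carbon-carbon bond breaks, a carbon-oxygen bond breaks and a carbon-carbon double bond becomes a triple bond. The class takes in which changing bonds share an atom and leaves out all else in a structure; in size the members go up to 10 non-hydrogen atoms. The reactant is an open chain of three carbons, C4, C1 and C5, with a double bond between C4 and C1. C4 carries an amino group and the hydroxyl oxygen O6. C1 carries the second amino group and the formyl carbon C5, which holds a hydrogen and a carbonyl oxygen. As drawn, the two amino groups stand on one side of the double bond, and O6 and C5 on the other. The one molecule comes apart into two. O6 leaves C4 and passes with its hydrogen onto C5, and C5 leaves C1. At the saddle point the reacting atoms C4, C1, C5 and O6 form a ring of four atoms. One product is formic acid, in which C5 now bears two oxygens and its hydrogen. The other is an alkyne, in which C4 and C1 are joined by a triple bond and each bears one amino group and nothing else. The geometries come from B3LYP-D3(BJ)/def2-SVP; the barriers, electronic energies in the gas phase, count from the minimum at the reactant end of the path. Between B3LYP-D3(BJ)/def2-SVP and ωB97M-V/def2-TZVP this step's barrier moves by -0.6 kcal/mol: from 72.5 kcal/mol to 71.9 kcal/mol. That move has a median of +0.3 kcal/mol in its class (87 steps computed alike) and runs from -4.0 kcal/mol to +4.1 kcal/mol in eight of ten: this step lies inside that span. A small median move, +0.3 kcal/mol: the allowance is what to mind; what carries over to a next step computed alike is the barrier at B3LYP-D3(BJ)/def2-SVP plus the class's median, with an allowance of 4.3 kcal/mol, as an estimate of the barrier at ωB97M-V/def2-TZVP: the sum lay that near in eight of ten or more of the steps counted. This step's own barriers, 72.5 kcal/mol at B3LYP-D3(BJ)/def2-SVP and 71.9 kcal/mol at ωB97M-V/def2-TZVP, differ by 0.6 kcal/mol; the sum with the median, 72.8 kcal/mol, is 0.9 kcal/mol off, within the allowance; here the barrier at B3LYP-D3(BJ)/def2-SVP taken as it is lies nearer than the sum. The 87 steps counted include this step.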